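`CC(C)([CH2:8][OH:7])[C:11](N)=[O:12]`

In step 1 C11-H8 and O12-H7 form and C8-H8 and O7-H7 break. That is two bonds made and two bonds broken, all four of them bonds to hydrogen. The starting molecule is `CC(C)(CO)C(N)=O`, and with labels on the atoms that matter it reads `C[C:2](C)([CH2:8][OH:7])[C:11](=[O:12])[NH2:10]`. C2 is a quaternary carbon. It carries two methyl groups, the hydroxymethyl carbon C8 and the amide carbon C11. C8 holds H8 and the hydroxyl oxygen O7, and O7 holds H7. C11 is double-bonded to O12 and single-bonded to the amino nitrogen N10.

What the change leaves behind is `CC(C)(C=O)C(N)O`, with labels `C[C:2](C)([CH:8]=[O:7])[CH:11]([OH:12])[NH2:10]`. In this product the former H8 sits on C11 and the former H7 sits on O12. C8-O7 rises to a double bond and C11-O12 drops to a single bond. C8 is now an aldehyde carbon. C11 is a saturated carbon with a hydroxyl group, an amino group and the former H8 on it. I read this as an internal redox trade: the alcohol arm is oxidised and the amide arm is reduced, inside one molecule. No bond between two carbons changes here, and the two methyl groups are bystanders.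

How high is the barrier for a trade of this kind? All energies here are electronic energies, without zero-point or thermal corrections, at B3LYP-D3/TZVP in the gas phase; a barrier counts from the side before its step, each molecule optimised on its own. The RGD1 data set reports no path followed from any of these saddle points at a DFT level: it tied each to its reaction by a trained classifier; the energies, at B3LYP-D3/TZVP, are the set's; the bond orders and charges, at B3LYP-D3(BJ)/def2-SVP on its geometries, are ours. The data set lists step 1 in the opposite direction: there the side told here as the reactant is listed as the product, and the barrier told here is counted from the data set's own energies of the saddle point and of that side. The calculation finds a barrier of 64.5 kcal/mol for step 1. Beside it stands a reaction energy of 17.8 kcal/mol for step 1. The way back has a reverse barrier of 46.7 kcal/mol for step 1.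

What does the transition state look like? The reacting atoms C8, H8, C11, O12, H7 and O7 form a ring of six atoms in it. The distances in that ring are C8-H8 at 1.47 Å and O7-H7 at 1.66 Å and C11-H8 at 1.59 Å and O12-H7 at 1.02 Å at the saddle point of step 1. How far has each bond come in this one picture? A word on terms: by bond order is meant the Wiberg bond order in the IAO basis, by charge the IAO charge, at B3LYP-D3(BJ)/def2-SVP on the data set's geometries. The two breaking bonds show C8-H8 with a bond order of 0.45 at the saddle point of step 1 and O7-H7 with a bond order of 0.16. The two forming bonds show C11-H8 with a bond order of 0.35 and O12-H7 with a bond order of 0.69. The two carbon-oxygen bonds come out as C11-O12 with a bond order of 1.17 and C8-O7 with a bond order of 1.48.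

Our convention, and no finding, settles which of several like atoms carries a label into the next step; apart from that an atom keeps its label through the whole chain.

Now the second step, whose reactant is the amino alcohol aldehyde just drawn. N10 carries H10 on one arm of C2, and the aldehyde oxygen O7 belongs to the neighbouring arm. In step 2 O7-H10 forms and N10-H10 and C2-C11 break. C2-C11 breaks, and the molecule splits into two.

One product is `CC(C)=CO`, with labels `C[C:2](C)=[CH:8][OH:7]`. C2-C8 rises to a double bond and C8-O7 drops to a single bond. This fragment is an enol: O7 holds the former H10, and both methyl groups stay on C2. Its partner is `[H]/N=C\O`, with labels `[H]/[N:10]=[CH:11]\[OH:12]`. C11-N10 rises to a double bond. C11 keeps H8 and the hydroxyl group made of O12 and the former H7, and N10 keeps one hydrogen. A synthetic chemist may read the change as a retro-aldol type of cleavage, with the amino group handing over H10 to the carbonyl oxygen.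

How high is the barrier for this cleavage? For it the computed value is a barrier of 34.7 kcal/mol for step 2. Its companions are a reaction energy of 23.4 kcal/mol for step 2 and a reverse barrier of 11.3 kcal/mol for step 2.

The reacting atoms O7, H10, N10, C11, C2 and C8 form a ring of six atoms in the transition state. The optimised structure has O7-H10 at 1.45 Å and N10-H10 at 1.12 Å and C2-C11 at 2.57 Å at the saddle point of step 2. The forming bond shows O7-H10 with a bond order of 0.24. The two breaking bonds show N10-H10 with a bond order of 0.64 and C2-C11 with a bond order of 0.20. The three bonds that change their order as drawn come out as C11-N10 with a bond order of 1.45, C2-C8 with a bond order of 1.48 and C8-O7 with a bond order of 1.37.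

What does the profile look like when the two steps are laid end to end? We have joined these steps, which the data set holds as separate entries: one entry's product is the next entry's reactant, and its energies in the two entries agree within 0.05 kcal/mol. The numbers do not say that a molecule would take this road. On where this road stops: this chain ends 41.2 kcal/mol above the starting molecule. On the second saddle point: the saddle point of step 2 lies 52.5 kcal/mol above the starting molecule: the product of step 1 lies 17.8 kcal/mol above the starting molecule, and step 2's barrier of 34.7 kcal/mol comes on top of that. On the two steps set against each other: judged by electronic energy, step 1 is the slowest step of this chain: its barrier, 64.5 kcal/mol, is the largest, and it is also the largest rise to any later saddle point. And on the top of the profile: no point of this chain lies higher than the saddle point of step 1, 64.5 kcal/mol above the starting molecule.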